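I take the drawn step: `CC1=C(CCC(=O)OCO/[N+:9]([O-:3])=[N:2]/N2CCOCC2)C(=O)c2c([O-])cccc2C1=O.C[CH2:5][Br:6]>>CC1=C(CCC(=O)OCO/[N+:9]([O:3][CH2:5]C)=[N:2]/N2CCOCC2)C(=O)c2c([O-])cccc2C1=O.[Br-:6]`. O3-C5 has to form. C5-Br6 has to break. Those are the two bonds drawn as made and broken, and I commit to them.

Now the neighbours. O3 sits on N9 and carries a formal negative charge. N9 carries a formal positive charge, has a double bond to N2, and bears a second oxygen, which links it to the ester chain. N2 is bonded to the nitrogen of a morpholine ring. C5 is a methylene carbon that bears a methyl group and Br6. In the product O3 is bonded to both N9 and C5, and Br6 stands alone as bromide. Elsewhere in the substrate a second oxygen carries a formal negative charge. The drawn step leaves that oxygen as it is.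

As drawn, the step is a substitution of halide by an anion.

So I set out my questions. How far apart are O3 and C5 at the transition state? How far apart are C5 and Br6 there? What do the bonds on N9 look like? Which partner gives up charge? How high is the barrier?

I take the lengths now. In the reactant there is C5-Br6 at 1.97 Å at the reactant end of the path. The saddle point shows lengths of 1.90 Å for O3-C5 and 2.65 Å for C5-Br6 at the transition state. In the product I find O3-C5 at 1.46 Å at the product end of the path.

Next, the bonding at the saddle point. One note on terms: GFN2-xTB supplied the Wiberg bond orders and the charges. The two reacting bonds show an O3-C5 bond order of 0.42 at the transition state and a C5-Br6 bond order of 0.39. Around N9 I read an N9-O3 bond order of 1.12 and an N9-N2 bond order of 1.36.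

Now the charge. Which way does it go between the two partners? The substrate has given up charge at the transition state, and the bromoethane has taken up charge at the transition state.

That leaves the height. I fix the convention here: read free energy (298 K, 1 atm, low modes after Grimme), gas phase, counted from the separated molecules, where nothing else is named. The source of geometries and energies is the neural network potential OrbMol v2. For this step the calculation has a barrier of 32.6 kcal/mol. Only one starting conformer was followed. The potential was fitted to reproduce ωB97M-V/def2-TZVPD.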